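On seeing the structures, the forecaster thought of a carbon-hydrogen bond being laid across a carbonyl group in one move. It reasoned that the methyl carbon would attach to the carbonyl carbon while the hydrogen passed to the oxygen. The forecaster pictured the four reacting atoms closing a small ring at the saddle point. The forecaster judged the hydrocarbon a very poor nucleophile and a very poor giver of protons, so the barrier was expected to be very high.

What would the groups around the carbonyl do? The forecaster reasoned that the nitrogen shares its lone pair between two acyl groups, so the carbonyl carbon should be somewhat keener to accept a new bond than in a simple amide. To the forecaster this help would be marginal.

Where along the path would the saddle point lie? The forecaster thought the reaction should be close to thermoneutral, and it concluded that the transition state would be central.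

Which lengths would go with that? The forecaster expected a long carbon-carbon contact, since the two carbons should come together from a distance within the four-centre arrangement. The forecaster pictured the hydrogen roughly midway between carbon and oxygen, and it expected the new bond to oxygen to be already under way.

Now the structures themselves, with their labels. The reaction is `CN(C=O)[C:5](C)=[O:4].[CH4:1]>>CN(C=O)[C:5](C)([OH:4])[CH3:1]`, and partner A is `[CH4:1]`, which bears C1 and H1, and partner B is `C[C:5](=[O:4])N(C)C=O`, which bears O4 and C5. C5-C1 forms and O4-H1 forms, while C1-H1 breaks. The carbonyl bond C5-O4 drops to a single bond in the product `CN(C=O)C(C)(C)O`. At the saddle point the reacting atoms form a ring of four atoms, and the path runs in one stage.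

How close have the two carbons come? The optimised saddle point has C5-C1 measuring 2.20 Å at the transition state, against C5-C1 measuring 1.53 Å at the product end of the path. On this distance, the blind forecast of 2.15 Å for C5-C1 at the transition state is 0.05 Å shorter than the calculated value and counts as a hit.

Where does the hydrogen stand? The same geometry shows O4-H1 measuring 1.21 Å, and the bond ends as O4-H1 measuring 0.96 Å at the product end of the path. The blind forecast of 1.30 Å for O4-H1 at the transition state is 0.09 Å longer than the calculated value and counts as a hit. The bond that the hydrogen leaves starts as C1-H1 measuring 1.10 Å at the reactant end of the path and is found as C1-H1 measuring 1.50 Å at the transition state.

How far have the bonds changed by a count of electrons? For what comes next, the bond orders are of Wiberg's kind, in the IAO basis and the charges are IAO charges, at B3LYP-D3(BJ)/def2-SVP. By this count C5-C1 has made 33% of its change in bond order at the transition state, and O4-H1 has made 45% of its change in bond order. For the breaking bond, C1-H1 has made 69% of its change in bond order. The carbonyl bond keeps a bond order of 1.14 for C5-O4. The calculation also assigns a synchronicity of 0.79 at the transition state. Over the set, on average the three forming and breaking bonds stand at 49% of their change in bond order at the transition state. As to the place of the saddle point on the path, the blind forecast that the transition state would be central holds: the transition state is central.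

What happens to the charges on the moving atoms? The hydrogen goes from H1 with a charge of 0.14 e at the reactant end of the path to H1 with a charge of 0.34 e at the transition state. The methyl carbon goes from C1 with a charge of -0.54 e at the reactant end of the path to C1 with a charge of -0.68 e at the transition state.

What does it cost to bring the two molecules into this shape? From here on, energies are given in electronic energy at ωB97M-V/def2-TZVP//B3LYP-D3(BJ)/def2-SVP in the gas phase, unless something else is named, and a barrier is counted from the separated molecules. Splitting the climb into its parts, the 42.0 kcal/mol of electronic energy to distort partner A, the 16.8 kcal/mol of electronic energy to distort partner B and the electronic interaction energy of 20.7 kcal/mol between them add up to the barrier of 79.5 kcal/mol in electronic energy above the separated molecules at B3LYP-D3(BJ)/def2-SVP in the gas phase.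

How high is the barrier at the other levels? One functional yields a barrier in electronic energy above the separated molecules at M06-2X/def2-TZVP//B3LYP-D3(BJ)/def2-SVP in the gas phase that comes to 80.0 kcal/mol. The reference level yields a barrier in electronic energy above the separated molecules at ωB97M-V/def2-TZVP//B3LYP-D3(BJ)/def2-SVP in the gas phase that comes to 80.6 kcal/mol. Against this value, the blind forecast of 76.0 kcal/mol for the barrier in electronic energy above the separated molecules at ωB97M-V/def2-TZVP//B3LYP-D3(BJ)/def2-SVP in the gas phase lies 4.6 kcal/mol under the calculated value.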